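Which bonds does the step `C[C:4](C)=[N+:1]=[N-:9].C/[CH:3]=[N:6]/C>>C[C:4]1(C)[N:1]=[N:9][N:6](C)[C@@H:3]1C` make and break, and what stands at its reacting atoms?

As drawn, from left to right, this step is a 1,3-dipolar cycloaddition of a diazo compound to an imine.

C4-C3 and N9-N6 are the two new bonds, and no atom leaves its partner. C4-N1 drops to a single bond, and C3-N6 drops to a single bond. The diazo compound `C[C:4](C)=[N+:1]=[N-:9]` has its carbon, C4, double-bonded to N1 and carrying two methyl groups; N1 bears the formal plus charge and the end nitrogen, N9, the formal minus charge. The imine `C/[CH:3]=[N:6]/C` has C3, with one methyl group and one hydrogen, double-bonded to N6, which carries one methyl group. The product `C[C@H:3]1[N:6](C)[N:9]=[N:1][C:4]1(C)C` is a ring of five atoms, C4, N1, N9, N6 and C3, with no formal charge, and C3 is its one stereocentre as drawn.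

No structure was relaxed in a solvent model: each such model acts on the gas-phase geometries as they are; a barrier is counted from the separated molecules; the barriers told here are electronic energies, all at B3LYP-D3(BJ)/def2-SVP.

In a conductor-like polarizable continuum model of acetonitrile this step's barrier is 15.5 kcal/mol; in the SMD (solvation model based on density) continuum model of acetonitrile it is 15.1 kcal/mol; that makes a shift of -0.4 kcal/mol.

Across the 65 steps counted in this class, the median of the shifts is -0.9 kcal/mol, and -1.5 kcal/mol to -0.4 kcal/mol is the span of eight in ten; this step is one of the counted; it lies at the upper edge of that span.

For a further step that belongs to this class, the estimate of the barrier in the SMD model of acetonitrile is the value in the conductor-like model of acetonitrile less 0.9 kcal/mol, in most cases within 0.6 kcal/mol (so far does the span reach from its median); such a margin leaves each model's own error aside; at 0.6 kcal/mol the margin is over half of the median's 0.9 kcal/mol: the rule says which way the barrier shifts rather than how far.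

This step's barrier by the rule is 15.5 kcal/mol less 0.9 kcal/mol, which is 14.6 kcal/mol; computed in the SMD model of acetonitrile, the barrier is 15.1 kcal/mol, so that 0.5 kcal/mol lies between the two, inside the margin; with nothing taken off the gap would be 0.4 kcal/mol: on this step the rule does worse than leaving the barrier as it is.

How often such an estimate holds was counted on some computed cases of the class; for further cases it may hold less often.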